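`C[O:6][C:4][CH2:3]C1CC1`

Read from the left, the reactant has a divalent carbon, C4, that bears a methoxy group through O6 and is joined on its other side to C3. C4 holds no hydrogen. C3 is a saturated carbon that holds H3, a second hydrogen and a cyclopropyl group. The cyclopropyl group is a three-membered ring of carbon atoms, drawn alike on both sides of the arrow. The reaction as drawn is `C[O:6][C:4][CH2:3]C1CC1>>C[O:6]/[CH:4]=[CH:3]/C1CC1`. As drawn, from left to right, this step is a 1,2-shift of hydrogen in a singlet carbene. On the right, C4 bears the former H3 and the methoxy group, C3 bears its second hydrogen and the cyclopropyl group, and the two carbons share a double bond. Comparing the two sides, H3-C4 forms, H3-C3 breaks, and C3-C4 rises to a double bond. The hydrogen count on C4 goes from none to one, and that on C3 from two to one. O6 keeps its methyl group and its place on C4 on both sides. Seen from H3, the move runs between two neighbouring carbons, C3 and C4, which are directly bonded. The drawing states this change and leaves its energy and its course open.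

Here the level is B3LYP-D3(BJ)/def2-SVP in the gas phase, energies are told in electronic energy and a barrier is measured from the minimum at the reactant end of the path, save where something else is named. Bond orders are Wiberg bond orders in the IAO basis. The atoms to follow along the path are H3, C3 and C4. What lengths and bond orders do H3-C4 and H3-C3 have close to the top of the climb? 52% of the way along the stretch of the path in which the bonds change, the electronic energy at B3LYP-D3(BJ)/def2-SVP in the gas phase lies 18.8 kcal/mol above the minimum at the reactant end of the path; H3-C4 measures 1.34 Å (bond order 0.42), H3-C3 measures 1.31 Å (0.49). Where does the transition state lie? The transition state is reached at 55% of the stretch of the path in which the bonds change. How far have the two bonds to H3 changed there? At the transition state the two forming and breaking bonds stand, on average, at 50% of their change in bond order; under 40% counts as early and over 60% as late, so it is central; the per cent of the stretch measures something else, the place on the way. The path runs in one stage. How high does that transition state stand? The calculation places it at an 18.9 kcal/mol barrier above the minimum at the reactant end of the path, in electronic energy at B3LYP-D3(BJ)/def2-SVP in the gas phase. Beside that barrier stands a 20.2 kcal/mol barrier above the minimum at the reactant end of the path, in electronic energy at ωB97M-V/def2-TZVP//B3LYP-D3(BJ)/def2-SVP in the gas phase.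

Past the transition state the atoms to watch remain H3, C3 and C4. What lengths and bond orders do the two bonds to H3 have toward the close of the stretch? 94% of the way along the stretch of the path in which the bonds change, the electronic energy at B3LYP-D3(BJ)/def2-SVP in the gas phase lies 5.9 kcal/mol below the minimum at the reactant end of the path; H3-C4 measures 1.14 Å (bond order 0.87), H3-C3 measures 1.73 Å (0.06). The point at 94% of that stretch is not the path's end: its energy stands 46.6 kcal/mol above the minimum at the product end of the path. The calculation gives a reaction energy of -52.5 kcal/mol between the minima at the two ends of the path, in electronic energy at B3LYP-D3(BJ)/def2-SVP in the gas phase.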